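In `C[C:7]#[CH:1].CC[S:2][OH:6]>>CC[S@@:2](/[CH:1]=[CH:7]/C)=[O:6]`, the bonds to be made are C7-H6 and C1-S2, and the bond to be broken is O6-H6. The step drawn here, read from left to right, is a syn addition of a sulfenic acid to an alkyne over five centres, giving the vinyl sulfoxide. On the left stand propyne, `[CH:1]#[C:7]C`, whose terminal carbon C1 carries one hydrogen and whose internal carbon C7 carries the methyl group, and ethanesulfenic acid, `CC[S:2][OH:6]`, in which S2 bears the ethyl group and a single bond to O6, and O6 bears H6. On the right stands one molecule, `C/[CH:7]=[CH:1]/[S@@:2](=[O:6])CC`, an ethyl propenyl sulfoxide. H6 passes from O6 to C7. S2 now bears the ethyl group, C1 and O6, with the sulfur-oxygen link drawn double, and it is a stereocentre as drawn. C7-C1, a triple bond in propyne, is a double bond in the product, with C1 carrying S2 and its hydrogen, and C7 carrying the methyl group and the former H6. Across that double bond, S2 and H6 stand cis, and S2 and the methyl group stand trans. The geometries come from B3LYP-D3(BJ)/def2-SVP and stay the same at both levels; the comparison is of electronic energies in the gas phase; a reaction energy is the difference between the separate, relaxed molecules of the two sides. This step's reaction energy reads -20.0 kcal/mol at B3LYP/def2-SVP and -25.8 kcal/mol at B3LYP-D3(BJ)/def2-SVP, a shift of -5.8 kcal/mol. Among the 339 steps counted for this class, the shift has a median of -6.9 kcal/mol, eight of ten from -9.5 kcal/mol to -5.3 kcal/mol; this step, one of those counted, lies inside that span. Given a further step of the class, take 6.9 kcal/mol off its reaction energy at B3LYP/def2-SVP to estimate the one at B3LYP-D3(BJ)/def2-SVP, with a margin of 2.6 kcal/mol, that span's farthest reach from its median; that margin is on the change of level alone. This step by the rule: -20.0 kcal/mol less 6.9 kcal/mol comes to -26.9 kcal/mol, against -25.8 kcal/mol at B3LYP-D3(BJ)/def2-SVP; the difference, 1.1 kcal/mol, is inside the margin; the rule aside, 5.8 kcal/mol separates the value at B3LYP/def2-SVP from the value at B3LYP-D3(BJ)/def2-SVP.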